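Which bonds have to be made and which broken in `FC(F)(F)[C:2]#[N+:1][S-:8].CC[C:7](C1CC1)=[O:6]>>CC[C@@:7]1(C2CC2)[C:2](C(F)(F)F)=[N:1][S:8][O:6]1`?

As drawn, from left to right, this step is a 1,3-dipolar cycloaddition of a nitrile sulfide to a carbonyl group.

This way round is one of two ways in which these two partners could add; calculation alone does not settle which way such partners take in an experiment.

Two bonds form, C2-C7 and S8-O6, and no bond is marked as breaking outright. C7-O6 drops to a single bond. C2-N1, drawn triple in the nitrile sulfide, is drawn double in the product.

What does each partner bring to these bonds? The nitrile sulfide `FC(F)(F)[C:2]#[N+:1][S-:8]` is a chain of C2, N1 and S8. C2 carries the trifluoromethyl group, N1 carries a formal positive charge, and S8, the terminal atom, carries a formal negative charge. The ketone `CC[C:7](=[O:6])C1CC1` has its carbonyl group at C7, which carries an ethyl group and a cyclopropyl group.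

What stands in the product `CC[C@:7]1(C2CC2)[O:6][S:8][N:1]=[C:2]1C(F)(F)F`? C7, C2, N1, S8 and O6 make up a five-membered ring. C7 is a stereocentre, bonded to the ethyl group, the cyclopropyl group, O6 and C2. N1 and S8 carry no formal charge.

Barriers are heights above the separated molecules; the structures are the gas-phase ones throughout, and a solvent model is laid on them in single-point calculations; barriers are told in electronic energy, at B3LYP-D3(BJ)/def2-SVP.

For this step the calculation gives a barrier of 13.7 kcal/mol in the gas phase and of 15.3 kcal/mol in a conductor-like polarizable continuum model of toluene; that makes a shift of +1.6 kcal/mol.

With 52 steps of this class counted, the shifts centre on a median of +1.9 kcal/mol, with eight of ten inside +1.2 kcal/mol to +2.7 kcal/mol; this step does not belong to those counted and lies within that span; such counts kept out most steps for which a remark of their own is given, as one is above.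

Should a further step of the class come up, to get the barrier in the conductor-like model of toluene, add 1.9 kcal/mol to the one in the gas phase, plus or minus 0.8 kcal/mol (so far does the span reach from its median); no error of a continuum model is in that margin, only the spread of the shift.

Taking this step as the case, 13.7 kcal/mol plus 1.9 kcal/mol is 15.6 kcal/mol; the barrier computed in the conductor-like model of toluene is 15.3 kcal/mol, so that 0.3 kcal/mol lies between the two, inside the margin; with nothing added the gap would be 1.6 kcal/mol.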